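Notes to self on this step, starting from what hangs on the reacting atoms. In `CC(=O)O/[CH:3]=[CH:9]/[CH:6]=[CH2:2]`, C3 carries an acetate oxygen at one end of the four-carbon chain, and C2 at the other end is a methylene end. In `COC(=O)C[CH:5]=[O:1]`, C5 is the aldehyde carbon, double-bonded to O1, and its carbon neighbour is a methylene group attached to the methyl ester group. The two carbons of the new C3-C5 bond therefore each carry a group other than hydrogen, whereas C2 and O1 carry none.

Put together, the step as drawn is `CC(=O)O/[CH:3]=[CH:9]/[CH:6]=[CH2:2].COC(=O)C[CH:5]=[O:1]>>COC(=O)C[C@@H:5]1[C@H:3](OC(C)=O)[CH:9]=[CH:6][CH2:2][O:1]1`.

The step drawn here, read from left to right, is a hetero-Diels-Alder reaction of a diene with a heterodienophile.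

Reading across the arrow, two bonds form: C3-C5 and C2-O1. C5-O1 drops to a single bond. C3-C9 and C6-C2 each drop to a single bond too, and C9-C6 rises to a double bond. The product has a six-membered ring made of O1, C5, C3, C9, C6 and C2, with the acetate group on C3 and the ester side chain on C5, right next to each other. At the transition state the reacting atoms form a ring of six atoms, and its shape is endo.

The saddle point and the minima on both sides were optimised at B3LYP-D3(BJ)/def2-SVP, and every other level here is a single point on those geometries. Three things are open. How high is the barrier? How far does that number shift from level to level? And what happens to the reaction energy across the same levels?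

For everything below, the level is B3LYP-D3(BJ)/def2-SVP in the gas phase, the energies are given in electronic energy and a barrier is counted from the separated molecules, unless something else is named.

Shifts come first, one at a time, beginning with the swap of basis set. Here, from B3LYP-D3(BJ)/def2-SVP to B3LYP-D3(BJ)/6-31G(d)//B3LYP-D3(BJ)/def2-SVP the barrier, counted from the separated molecules, moves by 0.4 kcal/mol: the two values count as about the same; both barriers are in electronic energy in the gas phase. Next is a different functional on the original basis set, and from B3LYP-D3(BJ)/def2-SVP to PBE0-D3(BJ)/def2-SVP//B3LYP-D3(BJ)/def2-SVP the barrier, counted from the separated molecules, falls by 1.3 kcal/mol; both barriers are in electronic energy in the gas phase. Staying on that basis set with a third functional, from B3LYP-D3(BJ)/def2-SVP to ωB97X-D/def2-SVP//B3LYP-D3(BJ)/def2-SVP the barrier, counted from the separated molecules, rises by 3.8 kcal/mol; both barriers are in electronic energy in the gas phase. The last level swaps functional and basis set at once: from B3LYP-D3(BJ)/def2-SVP to M06-2X/6-311+G(d,p)//B3LYP-D3(BJ)/def2-SVP the barrier, counted from the separated molecules, rises by 5.1 kcal/mol; both barriers are in electronic energy in the gas phase.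

Now the barriers themselves, in the same order. The starting value in the calculation is a barrier of 14.5 kcal/mol above the separated molecules, in electronic energy at B3LYP-D3(BJ)/def2-SVP in the gas phase. Next in the series stands a barrier of 14.1 kcal/mol above the separated molecules, in electronic energy at B3LYP-D3(BJ)/6-31G(d)//B3LYP-D3(BJ)/def2-SVP in the gas phase. The third entry is a barrier of 13.2 kcal/mol above the separated molecules, in electronic energy at PBE0-D3(BJ)/def2-SVP//B3LYP-D3(BJ)/def2-SVP in the gas phase. The fourth is a barrier of 18.3 kcal/mol above the separated molecules, in electronic energy at ωB97X-D/def2-SVP//B3LYP-D3(BJ)/def2-SVP in the gas phase. The series closes with a barrier of 19.6 kcal/mol above the separated molecules, in electronic energy at M06-2X/6-311+G(d,p)//B3LYP-D3(BJ)/def2-SVP in the gas phase.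

Now the energy between the two sides, again in that order. The step starts this series with a -29.4 kcal/mol reaction energy between the separate, relaxed molecules of the two sides, in electronic energy at B3LYP-D3(BJ)/def2-SVP in the gas phase. Next in line is a -29.5 kcal/mol reaction energy between the separate, relaxed molecules of the two sides, in electronic energy at B3LYP-D3(BJ)/6-31G(d)//B3LYP-D3(BJ)/def2-SVP in the gas phase. Then comes a -36.6 kcal/mol reaction energy between the separate, relaxed molecules of the two sides, in electronic energy at PBE0-D3(BJ)/def2-SVP//B3LYP-D3(BJ)/def2-SVP in the gas phase. The fourth entry is a -34.3 kcal/mol reaction energy between the separate, relaxed molecules of the two sides, in electronic energy at ωB97X-D/def2-SVP//B3LYP-D3(BJ)/def2-SVP in the gas phase. The list ends on a -31.2 kcal/mol reaction energy between the separate, relaxed molecules of the two sides, in electronic energy at M06-2X/6-311+G(d,p)//B3LYP-D3(BJ)/def2-SVP in the gas phase.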